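Two bonds have to break in `O=[C:4]1[CH2:9][C@@:3](c2ccccc2Cl)(C(F)(F)F)[O:2]1>>O=[C:4]=[CH2:9].FC(F)(F)[C:3](c1ccccc1Cl)=[O:2]`: C9-C3 and O2-C4. As drawn, from left to right, this step is a [2+2] cycloreversion of a beta-lactone to a ketene and a carbonyl compound.

Note for later: no bond has to form between atoms that start apart. The starting molecule, `O=[C:4]1[CH2:9][C@@:3](c2ccccc2Cl)(C(F)(F)F)[O:2]1`, is a four-membered ring. Going round it: O2 links C3 to C4, C4 links O2 to C9, C9 links C4 to C3, and C3 closes back onto O2. The two bonds that break share no atom, and the ring comes apart into two fragments. C4 is the ring's carbonyl carbon: besides O2 and C9 it carries a double bond to an unlabelled oxygen, and that bond stays in place through the step. C9 is a plain methylene with two hydrogens. C3 carries four different groups and is a stereocentre as drawn: O2, C9, a trifluoromethyl group and an aryl ring with chlorine on the ring carbon next to the point of attachment.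

The ketene fragment holds C4 and C9. Here C9-C4 rises to a double bond, C4 now bears two double bonds, one to C9 and one to its oxygen, and C9 is a terminal methylene. The carbonyl fragment holds C3 and O2. Here C3-O2 rises to a double bond, and C3 bears the trifluoromethyl group and the aryl ring, with its stereocentre gone.

Geometries from B3LYP-D3(BJ)/def2-SVP; on them electronic energies in the gas phase, barriers from the reactant at its lowest located minimum. At M06-2X/def2-TZVP this step's barrier is 61.9 kcal/mol, at ωB97M-V/def2-TZVP 62.1 kcal/mol: a move by +0.2 kcal/mol. Its class, 164 steps computed alike, has a median of +0.7 kcal/mol for that change, with eight of ten from +0.1 kcal/mol to +1.6 kcal/mol: this step lies inside that span. What to allow for on a next step of this class computed alike: 0.9 kcal/mol around the barrier at M06-2X/def2-TZVP with the class's median added, as in eight of ten or more of these steps. This step's own sum, 62.6 kcal/mol, misses its barrier at ωB97M-V/def2-TZVP by 0.5 kcal/mol: within the allowance; without the median added the miss is 0.2 kcal/mol; this step is itself among the 164 steps counted.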